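We put the reaction on the board and look at what sits on the reacting atoms: `C=CC[N+:6](=[CH2:3])[O-:7].COC(OC)[CH:4]=[CH2:9]>>C=CC[N:6]1[CH2:3][CH2:9][C@H:4](C(OC)OC)[O:7]1`. C3 is a methylene end, double-bonded to N6. N6 carries the positive charge, an allyl group and O7, and O7 holds the negative charge. On the alkene, C9 is a second methylene end, while C4 carries one hydrogen and a dimethoxymethyl group. As drawn, from left to right, this step is a 1,3-dipolar cycloaddition of a nitrone to an alkene. Two bonds form, C3-C9 and O7-C4, and a ring of five atoms closes through N6. C3-N6 drops to a single bond, and C9-C4 drops to a single bond.

What would somebody say with these structures alone? The forecaster reasoned that a nitrone with only hydrogens on C3 had no conjugation to sacrifice. It thought that this would keep the cost of the addition down. The forecaster reasoned that two strong sigma bonds replaced one carbon-carbon pi bond and the weaker nitrone pi system. It expected a strongly exothermic ring closure, since no conjugative stabilization would be lost. The forecaster thought that the weak nitrogen-oxygen single bond would hold the energy release back.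

Now we need an energy, and a convention for it. The setting, unless another is named: electronic energy, ωB97M-V/def2-TZVP//B3LYP-D3(BJ)/def2-SVP, the gas phase, with a barrier measured from the separated molecules. We begin with the bare saddle point, and the calculation arrives at a barrier of 9.6 kcal/mol at ωB97M-V/def2-TZVP//B3LYP-D3(BJ)/def2-SVP in the gas phase, in electronic energy, above the separated molecules. The blind forecast of 13.5 kcal/mol for the barrier in electronic energy above the separated molecules at ωB97M-V/def2-TZVP//B3LYP-D3(BJ)/def2-SVP in the gas phase lies 3.9 kcal/mol over the calculated value.

Next we bring in the vibrations, and the board gets a barrier of 11.0 kcal/mol at ωB97M-V/def2-TZVP//B3LYP-D3(BJ)/def2-SVP in the gas phase, in electronic energy with zero-point energy, above the separated molecules. The enthalpy of activation is the enthalpy of the saddle point minus that of the separated molecules: electronic energy plus zero-point energy, thermal energy and a pressure-volume term. For this quantity we write a barrier of 10.5 kcal/mol at ωB97M-V/def2-TZVP//B3LYP-D3(BJ)/def2-SVP in the gas phase, in enthalpy, above the separated molecules.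

Turning to the next term on the board, the barrier, counted from the separated molecules, rises by 14.1 kcal/mol when free energy (harmonic, 1 atm) takes the place of electronic energy at B3LYP-D3(BJ)/def2-SVP in the gas phase. Beside that shift we write a barrier of 23.7 kcal/mol at ωB97M-V/def2-TZVP//B3LYP-D3(BJ)/def2-SVP in the gas phase, in free energy (harmonic, 1 atm), above the separated molecules. Next on the board stands a barrier of 24.7 kcal/mol at ωB97M-V/def2-TZVP//B3LYP-D3(BJ)/def2-SVP in the gas phase, in free energy (low modes after Grimme, 1 atm), above the separated molecules. Changing the standard state brings us to a barrier of 21.8 kcal/mol at ωB97M-V/def2-TZVP//B3LYP-D3(BJ)/def2-SVP in the gas phase, in free energy (harmonic, 1 M), above the separated molecules. The last entry on that line is a barrier of 22.9 kcal/mol at ωB97M-V/def2-TZVP//B3LYP-D3(BJ)/def2-SVP in the gas phase, in free energy (low modes after Grimme, 1 M), above the separated molecules.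

Where does the step lead? The path reaches a -32.0 kcal/mol reaction energy at ωB97M-V/def2-TZVP//B3LYP-D3(BJ)/def2-SVP in the gas phase, in electronic energy, between the minima at the two ends of the path. We also write a -26.4 kcal/mol reaction energy at B3LYP-D3(BJ)/def2-SVP in the gas phase, in electronic energy, between the minima at the two ends of the path. We add a -39.3 kcal/mol reaction energy at ωB97M-V/def2-TZVP//B3LYP-D3(BJ)/def2-SVP in the gas phase, in electronic energy, between the separate, relaxed molecules of the two sides. The blind forecast of -33.0 kcal/mol for the reaction energy in electronic energy between the separate, relaxed molecules of the two sides at ωB97M-V/def2-TZVP//B3LYP-D3(BJ)/def2-SVP in the gas phase lies 6.3 kcal/mol over the calculated value.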